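`CCOC(=O)c1sc2c(I)[c:1]([Br:4])sc2c1C(F)(F)F.[Cu:3]<-1(<-[n]2ccccc2-c2cccc[n]21)[N:2]1CCCC1=O`

We begin with the organic partner, a bromo-iodo thienothiophene ester whose carbon C1 carries Br4, and we write it with its copper complex: `CCOC(=O)c1sc2c(I)[c:1]([Br:4])sc2c1C(F)(F)F.[Cu:3]<-1(<-[n]2ccccc2-c2cccc[n]21)[N:2]1CCCC1=O>>[Cu:3]<-1([c:1]2c(c3sc(C(=O)OCC)c(c3s2)C(F)(F)F)I)(<-[n]2ccccc2-c2[n]1cccc2)([N:2]1CCCC1=O)[Br:4]`.
The step is an oxidative addition of an aryl halide to a neutral copper complex.
The other thiophene ring carries the ethyl ester and a trifluoromethyl group, and iodine sits on the ring carbon next to C1.
Both energies and geometries come from the neural network potential OrbMol v2.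
Now we read the metal. The ligands on Cu3 at the start include bipyridine and a deprotonated pyrrolidinone. In the drawing an arrow marks a bond for which the ligand gives both electrons. The bipyridine holds Cu3 through its ring nitrogens, and the pyrrolidinone holds it through N2, with the carbonyl next to that nitrogen in the five-membered ring. As drawn, Cu3-C1 and Cu3-Br4 form while C1-Br4 breaks. C1 sits in its thiophene ring between the sulfur and the iodine-bearing carbon.

The drawing leaves us several questions. Do the drawn molecules begin as separate species? The two molecules form a single complex at the start. Is the organic partner already on the metal when we begin? At the start the aryl halide lies beside the complex and is not bound to Cu3, so the barrier holds its whole approach. Which spin state do we carry along the path? The complex was computed as a singlet throughout.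

Let us follow the moving atoms. How far does Br4 travel from C1? C1-Br4 moves from 1.87 Å in the first minimum to 2.19 Å in the transition state and to 2.90 Å in the second minimum. How firmly does the metal hold C1 as this happens? Cu3-C1 is 2.04 Å at the saddle point and 1.89 Å in the second minimum. And how firmly does it hold Br4? Cu3-Br4 passes from 2.40 Å at the saddle point to 2.30 Å in the second minimum. What angle do C1 and Br4 make at the metal? The angle C1-Cu3-Br4 moves from 58° in the transition state to 87° in the second minimum. Where does the pyrrolidinone nitrogen end up relative to C1? At the transition state the angle N2-Cu3-C1 is 91°, in the second minimum 86°. What happens to its own tie to the metal? At the transition state Cu3-N2 is 1.94 Å, in the second minimum 1.88 Å.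

OrbMol v2 imitates ωB97M-V/def2-TZVPD; a small network taught at this level on like steps corrected the electronic energies.
With the shape on the board, we turn to the energies.
Values are gas-phase electronic energy, measured from the starting form.
The path opens with a climb of 30.0 kcal/mol to the saddle point.
The start is one located arrangement of the partners, in one conformer, which need not be the lowest.
The end lies 20.4 kcal/mol above the start.
Beside these we write 9.6 kcal/mol for the reverse step. Copper holds one nitrogen of the chelating ligand only loosely at the end of this step.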